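Bonds to make and break, read from `[CH:9]#[N+:2][NH-:1].COB(OC)/[CH:5]=[CH:6]/C>>COB(OC)[C@@H:5]1[NH:1][N:2]=[CH:9][C@H:6]1C`: C9-C6 and N1-C5 are the new bonds, C6-C5 drops to a single bond, and the triple bond C9-N2 becomes a double bond. The step drawn here, read from left to right, is a 1,3-dipolar cycloaddition of a nitrile imine to an alkene. On the left stand two molecules. One, `[CH:9]#[N+:2][NH-:1]`, is a chain of three heavy atoms: C9 carries one hydrogen and is triply bonded to N2, N2 carries the formal positive charge, and the formal negative charge sits on N1, which has one hydrogen. The other, `COB(OC)/[CH:5]=[CH:6]/C`, has a carbon-carbon double bond between C5 and C6, drawn trans. C5 carries a boron atom with two methoxy groups, and C6 carries a methyl group. Each end of the three-atom chain meets a different alkene carbon: C9 bonds to the methyl-bearing C6, and N1 bonds to the boron-bearing C5. On the right stands one molecule, `COB(OC)[C@@H:5]1[NH:1][N:2]=[CH:9][C@H:6]1C`, with no formal charges and a five-membered ring running N1, N2, C9, C6, C5. C5 and C6 are ring carbons and stereocentres there, with their configurations drawn in the structure. Both reaction energies are differences between the separate, relaxed molecules of the two sides, product side less reactant side; energies, geometries and harmonic frequencies alike come from B3LYP-D3(BJ)/def2-SVP, gas phase; the class is one in which two molecules become one. In electronic energy the reaction energy is -57.3 kcal/mol, with zero-point energy -51.2 kcal/mol: this step's correction comes to +6.1 kcal/mol. Zero-point energy is what vibrations hold even at absolute zero; two molecules end as one, so free motion has turned into further vibrations, and the product side holds more zero-point energy. Whatever the class, over 22,029 computed steps in which two molecules become one, the largest with 28 non-hydrogen atoms, the median of the corrections is +4.5 kcal/mol and four in five fall between +3.4 kcal/mol and +5.6 kcal/mol; where no class is known, add 4.5 kcal/mol to the electronic reaction energy and keep a margin of 1.1 kcal/mol. That count is mostly of cycloadditions, though, and a whole class of any kind can lie outside its margin. For the 324 steps counted in this class alone the correction has a median of +5.7 kcal/mol and spans +4.5 kcal/mol to +6.3 kcal/mol in four cases of five; the step told here stands inside that range. The reaction energy with zero-point energy of a further step of this class is estimated by its electronic reaction energy plus 5.7 kcal/mol, the margin being 1.2 kcal/mol, as far as that range reaches from the median; what the margin covers is the correction's spread, not the error of a reaction energy. On this step, by the count of molecules alone, -57.3 kcal/mol plus 4.5 kcal/mol gives -52.8 kcal/mol, 1.6 kcal/mol from the computed -51.2 kcal/mol: outside the count's margin of 1.1 kcal/mol. With the class known, -57.3 kcal/mol plus 5.7 kcal/mol comes to -51.6 kcal/mol, which leaves 0.4 kcal/mol to the computed -51.2 kcal/mol, inside the class's margin of 1.2 kcal/mol; here the class's rule comes nearer.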